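Which end of `C#[N+][CH2-]` joins which end of `C=CC(F)(F)C(F)(F)F`, and how high is the barrier each way?

A good question, and it starts with nothing but the drawings. Take the two partners one at a time. In `[CH:7]#[N+:9][CH2-:3]` three heavy atoms make a chain: C7, N9 and C3. C7 carries one hydrogen and is joined to N9 by a triple bond, N9 bears the formal positive charge, and C3 is a methylene end with the formal negative charge. Neither end of the chain carries any group beyond its hydrogens. In `FC(F)(F)C(F)(F)[CH:4]=[CH2:5]` the double bond runs between C4 and C5. C4 carries one hydrogen and the pentafluoroethyl group, whose carbon with two fluorines is bonded straight to it. C5 is a methylene end with its two hydrogens, and the group sits on its neighbour.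

Now count what has to happen. Each end of the chain must find a carbon of the double bond, two bonds form, and each drawn product holds a five-membered ring with one nitrogen in it. There are two ways to pair the ends. Path 1 is `[CH:7]#[N+:9][CH2-:3].FC(F)(F)C(F)(F)[CH:4]=[CH2:5]>>FC(F)(F)C(F)(F)[C@H:4]1[CH2:3][N:9]=[CH:7][CH2:5]1`. Here C7-C5 forms and C3-C4 forms, and the pentafluoroethyl group ends up on the ring carbon joined to the methylene carbon C3. Path 2 is `[CH:7]#[N+:9][CH2-:3].FC(F)(F)C(F)(F)[CH:4]=[CH2:5]>>FC(F)(F)C(F)(F)[C@H:4]1[CH:7]=[N:9][CH2:3][CH2:5]1`. Here C7-C4 forms and C3-C5 forms, and the same group ends up on the ring carbon joined to C7. In either product C4-C5 drops to a single bond and C7-N9 drops to a double bond.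

What would one guess from these structures alone? The forecaster reasoned that the dipole's occupied orbital meeting the alkene's empty orbital would govern the reaction. It reasoned that the pentafluoroethyl group would put the larger lobe of that empty orbital on C5. The forecaster thought that C7 would carry the larger lobe of the occupied orbital. The forecaster argued that the best pairing would therefore join C7 to C5 and C3 to C4. It reasoned that C3 would approach C4 next to the group on path 1 and that this would partly cancel the pairing. The forecaster expected that path 1 would have the lower barrier.

Unless the sentence names something else, read every energy as electronic energy at ωB97M-V/def2-TZVP on geometries from B3LYP-D3(BJ)/def2-SVP in the gas phase and every barrier as measured from the separated molecules. On the barriers, the blind forecast that path 1 would have the lower barrier does not hold: the barrier in electronic energy above the separated molecules at ωB97M-V/def2-TZVP//B3LYP-D3(BJ)/def2-SVP in the gas phase on path 2, 2.0 kcal/mol, and that on path 1, 1.2 kcal/mol, are about the same. Set directly side by side, the barrier in electronic energy above the separated molecules at ωB97M-V/def2-TZVP//B3LYP-D3(BJ)/def2-SVP in the gas phase of path 1 and that of path 2 lie 0.8 kcal/mol apart, which counts as about the same. Path 1 and path 2 lie too close to name a winner.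

Next come the transition states themselves, and how far each new bond has got. For that, charges are IAO charges and bond orders are Wiberg bond orders in the IAO basis, at B3LYP-D3(BJ)/def2-SVP. The transition state is early in both paths. Take the forming bonds one pairing at a time. C7-C5 has covered 24% of the way to its product bond order at the transition state of path 1, and C3-C4 has covered 18% of the way to its product bond order. Turning to the other pairing, C7-C4 has covered 21% of the way to its product bond order at the transition state of path 2, and C3-C5 has covered 24% of the way to its product bond order. C3-C5 and C7-C4 are about equally far along at the transition state of path 2.

What about the charges at these saddle points? The two paths are about the same in the charge on C7 and the charge on C3, all at the transition state. The difference lies at the two alkene carbons. Here the calculation has C5 with a charge of -0.26 e at the transition state of path 1 and C4 with a charge of -0.25 e. The other pairing shows C4 with a charge of -0.20 e at the transition state of path 2 and C5 with a charge of -0.30 e.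

And the products? The reaction energy in electronic energy between the separate, relaxed molecules of the two sides at ωB97M-V/def2-TZVP//B3LYP-D3(BJ)/def2-SVP in the gas phase on path 2, -78.1 kcal/mol, is higher than that on path 1, -79.4 kcal/mol.

One last look goes back to the barriers. The calculation comes to a barrier of -2.1 kcal/mol in electronic energy above the separated molecules at B3LYP-D3(BJ)/def2-SVP in the gas phase on path 1. Beside it stands a barrier of -1.1 kcal/mol in electronic energy above the separated molecules at B3LYP-D3(BJ)/def2-SVP in the gas phase on path 2.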